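Consider the rearrangement `C/[C:1](=[CH:7]\N)[N:9](N)[C:4](=O)O>>C/[C:1]([C@@H:7](N)[C:4](=O)O)=[N:9]/N`, in which a carboxyl group changes its place within one molecule. How high is the barrier, and which of the two bonds, the forming or the breaking one, is further along at the transition state? Barriers are counted from the reactant as the data set optimised it on its own; unless something else is named they are given in electronic energy, in the gas phase, at B3LYP-D3/TZVP. The energies are the RGD1 data set's own, at B3LYP-D3/TZVP; the set assigned the saddle point to this reaction with a trained classifier and reports no path followed from it at a DFT level; bond orders and charges are ours, at B3LYP-D3(BJ)/def2-SVP on the data set's geometries.

The solution begins with the drawn structures. In the reactant, N9 carries an amino group, the carboxyl carbon C4 and the carbon C1. C1 bears a methyl group and is drawn with a double bond to C7, which carries an amino group and a hydrogen. In the product, C4 is bonded to C7, and N9 keeps only its amino group and C1. Two bonds therefore change as drawn: C4-C7 forms and N9-C4 breaks. The multiple bond is redrawn as well: N9-C1 rises to a double bond, and C1-C7 drops to a single bond. The product is a single molecule, so the carboxyl group is handed from N9 to C7 within one framework.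

What kind of transition state does this require? The atoms C4, N9, C1 and C7 are the only ones whose bonds change, and with the new bond in place they close a ring of four atoms. How close is C4 to each of its two partners in that ring? The calculation gives 1.94 Å for C4-C7 and 1.55 Å for N9-C4 at the transition state.

How far has each bond come in its change? Charges are IAO charges and bond orders are Wiberg bond orders in the IAO basis, at B3LYP-D3(BJ)/def2-SVP on the data set's geometries. The saddle point shows a bond order of 0.46 for C4-C7 at the transition state and a bond order of 0.77 for N9-C4. On how far each has come: C4-C7 stands at 50% of its change in bond order, and N9-C4 stands at 30% of its change in bond order. On the comparison asked for: C4-C7 is further along than N9-C4 at the transition state. What of the two bonds in the backbone? The calculation gives a bond order of 1.47 for N9-C1 at the transition state and a bond order of 1.19 for C1-C7.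

How high does the four-membered ring stand in energy? The calculation gives a 49.6 kcal/mol barrier in electronic energy at B3LYP-D3/TZVP in the gas phase (above the reactant as the data set optimised it on its own). How do the two sides compare? The calculation gives a reaction energy of -2.2 kcal/mol in electronic energy at B3LYP-D3/TZVP in the gas phase (between the molecules of the two sides, each as the data set optimised it on its own). For the back reaction it gives a reverse barrier of 51.8 kcal/mol in electronic energy at B3LYP-D3/TZVP in the gas phase (above the product as the data set optimised it on its own).

In short: a barrier of 49.6 kcal/mol in electronic energy at B3LYP-D3/TZVP in the gas phase (above the reactant as the data set optimised it on its own); C4-C7 further along than N9-C4 at the transition state.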